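Begin at the reactant end of the path, where every bond still stands as drawn on the left: `C[Si](C)(C)[C:3](/[CH:8]=[CH:4]\[CH3:5])=[CH:7]\F>>C[Si](C)(C)/[C:3](=[CH:8]/[CH:4]=[CH2:5])[CH2:7]F`. Take the left-hand structure atom by atom. C3 carries the trimethylsilyl group. It is double-bonded to C7, and C7 carries the fluorine. On its other side C3 is single-bonded to C8, C8 is double-bonded to C4, and C4 is single-bonded to C5, a methyl carbon with H5 as one of its three hydrogens. So the chain runs C7, C3, C8, C4, C5, five carbons in a row, with the fluorine-bearing carbon at one end and the methyl carbon at the other. No ring is drawn on either side, and every bond to silicon stays as drawn.

Now the right-hand structure. H5-C5 breaks and H5-C7 forms, which leaves C7 as a carbon with two hydrogens and the fluorine. The double bonds shift along the chain: C3-C7 drops to a single bond, C8-C3 rises to a double bond, C4-C8 drops to a single bond, and C5-C4 rises to a double bond. C5 ends as a methylene end, and C3 keeps the trimethylsilyl group.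

The step drawn here, read from left to right, is a [1,5]-sigmatropic hydrogen shift.

Before following H5 along the path, a word on the terms used. The setting, unless another is named: electronic energy, B3LYP-D3(BJ)/def2-SVP, the gas phase, with a barrier measured from the minimum at the reactant end of the path. By bond order is meant the Wiberg bond order in the IAO basis.

The atoms to watch are H5 and its two carbons, C5 and C7. Once 7% of the stretch of the path in which the bonds change lies behind, the electronic energy at B3LYP-D3(BJ)/def2-SVP in the gas phase has come to 15.5 kcal/mol above the minimum at the reactant end of the path; H5-C7 measures 1.99 Å (bond order 0.06), H5-C5 measures 1.11 Å (0.89).

Where does the transition state lie? 51% of the stretch of the path in which the bonds change lies before the transition state.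

How high is that transition state? In the calculation the climb comes out as a 32.4 kcal/mol barrier in electronic energy above the minimum at the reactant end of the path at B3LYP-D3(BJ)/def2-SVP in the gas phase. Beside that stands a 36.6 kcal/mol barrier in electronic energy above the minimum at the reactant end of the path at ωB97M-V/def2-TZVP//B3LYP-D3(BJ)/def2-SVP in the gas phase.

Is it an early or a late transition state, going by the bonds to H5? At the transition state the two forming and breaking bonds stand, on average, at 51% of their change in bond order; under 40% counts as early and over 60% as late, so it is central; the per cent of the stretch measures something else, the place on the way. Along the path the bonds change in one stage.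

The atoms to look at once more are H5, C7, the carbon that receives it, and C5, the carbon that gives it up. Once 98% of the stretch of the path in which the bonds change lies behind, the electronic energy at B3LYP-D3(BJ)/def2-SVP in the gas phase has come to 15.7 kcal/mol above the minimum at the reactant end of the path; H5-C7 measures 1.11 Å (bond order 0.88), H5-C5 measures 1.98 Å (0.06). The path goes on beyond the point at 98% of that stretch: the energy there is still 11.9 kcal/mol above the minimum at the product end of the path. The calculation finds a reaction energy that comes to 3.8 kcal/mol in electronic energy between the minima at the two ends of the path at B3LYP-D3(BJ)/def2-SVP in the gas phase.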